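`C[CH:8]=[CH2:7].C[C:2](N)=[O:1]`

Student: How far does the computed barrier for this addition of an alkene to an amide carbonyl group depend on the level at which I evaluate it?

Tutor: Begin with the bonds. C2-C7 forms and O1-C8 forms. The alkene bond C8-C7 drops to a single bond, and the carbonyl bond C2-O1 drops to a single bond as well. You can read all of this from the labelled reaction, `C[CH:8]=[CH2:7].C[C:2](N)=[O:1]>>C[C:2]1(N)[O:1][CH:8](C)[CH2:7]1`. The alkene is `[CH2:7]=[CH:8]C`, with a methyl group on C8 and a methylene end at C7. Its partner is `C[C:2](N)=[O:1]`, in which C2 carries a methyl group, an amino group and the oxygen O1. The carbonyl carbon joins the methylene end, and the oxygen joins the carbon that bears the methyl group. The product `C[CH:8]1[CH2:7][C:2](C)(N)[O:1]1` is a ring of one oxygen and three carbons. At the saddle point the reacting atoms O1, C2, C7 and C8 form a ring of four atoms.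

Now to your question. The saddle point and the minima on both sides were optimised at B3LYP-D3(BJ)/def2-SVP, and every other level is a single point on those geometries. One convention before any energy: what follows is electronic energy at B3LYP-D3(BJ)/def2-SVP in the gas phase wherever nothing else is named, with each barrier counted from the separated molecules.

What does leaving the geometry's own level do to the barrier? Which way does each shift go, and by how much? Take the same basis set to start with: going from B3LYP-D3(BJ)/def2-SVP to B3LYP/def2-SVP//B3LYP-D3(BJ)/def2-SVP, in electronic energy in the gas phase, raises the barrier, counted from the separated molecules, by 5.9 kcal/mol. Next comes a level that differs in both parts of its name: going from B3LYP-D3(BJ)/def2-SVP to M06-2X/def2-TZVP//B3LYP-D3(BJ)/def2-SVP, in electronic energy in the gas phase, raises the barrier, counted from the separated molecules, by 3.5 kcal/mol. For the remaining level, going from B3LYP-D3(BJ)/def2-SVP to ωB97M-V/def2-TZVP//B3LYP-D3(BJ)/def2-SVP, in electronic energy in the gas phase, raises the barrier, counted from the separated molecules, by 2.4 kcal/mol.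

And how high is the barrier itself in each case? For the geometry's own level the calculation finds a 56.1 kcal/mol barrier in electronic energy above the separated molecules at B3LYP-D3(BJ)/def2-SVP in the gas phase. The single point that follows in our order yields a 62.0 kcal/mol barrier in electronic energy above the separated molecules at B3LYP/def2-SVP//B3LYP-D3(BJ)/def2-SVP in the gas phase. Then we have a 59.6 kcal/mol barrier in electronic energy above the separated molecules at M06-2X/def2-TZVP//B3LYP-D3(BJ)/def2-SVP in the gas phase. The series closes with a 58.5 kcal/mol barrier in electronic energy above the separated molecules at ωB97M-V/def2-TZVP//B3LYP-D3(BJ)/def2-SVP in the gas phase.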